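On seeing the structures, the forecaster thought of a dipole closing onto a double bond in one event. The two molecules can be read directly as drawn. Partner A is `C[CH:9]=[N+:6]=[N-:5]`, which bears N5, N6 and C9, and partner B is `[CH2:2]=[CH:3]N(C)C`, which bears C2 and C3. In partner A the carbon C9 carries a methyl group and a hydrogen, and it is joined through N6 to the terminal nitrogen N5. In partner B the carbon C3 carries the dimethylamino group, and C2 is the methylene end of the double bond. The product `C[C@@H:9]1[N:6]=[N:5][CH2:2][C@@H:3]1N(C)C` is a ring of five atoms. In it the new bond C9-C3 joins the two substituted carbons, and the new bond N5-C2 ties the terminal nitrogen to the methylene carbon.

The forecaster reasoned that the substituents would decide how evenly the two ends close. It reasoned that the dimethylamino group would push electron density onto C2 and make that carbon the nucleophilic end of the alkene. The forecaster pictured N5 as the electrophilic end of the dipole, so that the pairing of N5 with C2 should be the strong one. The contact at that end was therefore expected to be the tighter of the two at the saddle point. The forecaster argued that C3 would be reluctant to accept a new bond next to its amino group. It reasoned that the methyl group on C9 would hamper the approach at that end as well, so that the carbon-carbon contact should stay the longer one. For the barrier, the forecaster assumed an intrinsic cost of the cycloaddition plus an entropic penalty for bringing two molecules together. It thought that the amino-substituted alkene would pair favourably with the dipole, so that the electronic part should come down. The forecaster judged that a strongly exergonic reaction should not have a late transition state. With one bond pictured as advanced and the other as hardly begun, the position on the path was expected to be central.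

The geometry of the saddle point comes first, where the reacting atoms form a ring of five atoms. At the end that joins the two substituted carbons, the optimised structure has C9-C3 measuring 2.23 Å at the transition state. The forecast of 2.45 Å for C9-C3 was 0.22 Å too long. At the other end of the ring, the same structure shows N5-C2 measuring 2.22 Å. For the nitrogen-carbon contact, the forecast of 2.10 Å for N5-C2 was 0.12 Å too short, which counts as a hit. For reference, the finished ring has C9-C3 measuring 1.54 Å at the product end of the path and N5-C2 measuring 1.49 Å.

How evenly the partners pay for reaching this geometry is a question of energy, and a convention is needed for it: what follows is free energy (harmonic, 1 atm) at ωB97M-V/def2-TZVP on geometries from B3LYP-D3(BJ)/def2-SVP in the gas phase wherever nothing else is named, with each barrier counted from the separated molecules. The cost can be split between the two molecules, and the 22.7 kcal/mol of electronic energy to distort partner A, the 9.2 kcal/mol of electronic energy to distort partner B and the electronic interaction energy of -15.1 kcal/mol between them add up to the barrier of 16.8 kcal/mol in electronic energy above the separated molecules at B3LYP-D3(BJ)/def2-SVP in the gas phase. The height of the step itself is then given as a barrier of 33.8 kcal/mol in free energy (harmonic, 1 atm) above the separated molecules at ωB97M-V/def2-TZVP//B3LYP-D3(BJ)/def2-SVP in the gas phase. On this height, the blind forecast of 23.0 kcal/mol for the barrier in free energy (harmonic, 1 atm) above the separated molecules at ωB97M-V/def2-TZVP//B3LYP-D3(BJ)/def2-SVP in the gas phase was 10.8 kcal/mol too low. Across the whole step the calculation finds a reaction energy of -15.3 kcal/mol in free energy (harmonic, 1 atm) between the separate, relaxed molecules of the two sides at ωB97M-V/def2-TZVP//B3LYP-D3(BJ)/def2-SVP in the gas phase.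

What remains is how much of the bonding change has taken place at the saddle point. On terms, by bond order is meant the Wiberg bond order in the IAO basis, by charge the IAO charge, at B3LYP-D3(BJ)/def2-SVP. For the carbon-carbon contact, C9-C3 has covered 37% of the way to its product bond order at the transition state, and for its counterpart, N5-C2 has covered 35% of the way to its product bond order. The two bonds are thus more evenly formed than in the forecaster's picture of one advanced and the other hardly begun. Within partner B the alkene bond shows a bond order of 1.49 for C3-C2, and within partner A the computed values include a bond order of 1.24 for C9-N6 and a bond order of 2.25 for N6-N5. Over both new contacts, the two forming bonds have made 36% of their change in bond order on average. Regarding the place of the saddle point on the path, the blind forecast that the transition state would be central does not hold: the transition state is early.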